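For the step `CN(C)C(=O)[C:8]1=[CH:10][C@H:9]2[O:3][C:5](=O)[C@:1]1(Cl)[CH:6]=[CH:7]2>>O=[C:5]=[O:3].CN(C)C(=O)[c:8]1[c:1](Cl)[cH:6][cH:7][cH:9][cH:10]1`, how high is the barrier and what does the transition state look like?

What the forecaster could see was the structures, the bonds that change, the level and the medium. What it could not see was any number of the calculation. In the reactant, a six-membered carbon ring is spanned by a two-atom bridge, C5 and O3, which joins C1 to C9. C1 carries the chlorine, C8 next to it carries the dimethylamide group, and the ring holds the double bonds C6-C7 and C8-C10. Two bonds break, C1-C5 and C9-O3. C5 and O3 leave as carbon dioxide, and C1, C6, C7, C9, C10 and C8 remain as a benzene ring. The step drawn here, read from left to right, is a retro-Diels-Alder loss of carbon dioxide from the bicyclic adduct of a 2-pyrone and an alkyne.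

The forecaster reasoned that extrusions from bridged lactones need only moderate heating, and it inferred its barrier from that. Stretching C1-C5 would place negative or radical character on C1, and the forecaster reasoned that the chlorine and conjugation through C8 into the amide carbonyl would stabilize it, but was mistaken about the amide, which sits on the middle carbon of the C1-C8-C10 allyl unit and is only cross-conjugated. Stretching C9-O3 would place positive character on the unsubstituted C9, and the forecaster judged that position less well stabilized. The forecaster concluded that both bonds would be clearly stretched at the transition state, with C1-C5 the further of the two. The forecaster expected a very exothermic step to pull the saddle point toward the reactant. The forecaster judged that the stretch of both bonds and the partial delocalization should still make the transition state central.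

Now the energies. The level is ωB97M-V/def2-TZVP//B3LYP-D3(BJ)/def2-SVP in the gas phase and the energies are given in electronic energy, unless something else is named; a barrier is counted from the reactant at its lowest located minimum. Between the two sides of the step, the calculation has a reaction energy in electronic energy between the separate, relaxed molecules of the two sides at ωB97M-V/def2-TZVP//B3LYP-D3(BJ)/def2-SVP in the gas phase that comes to -47.5 kcal/mol. With the saddle point and the minima on both sides kept as optimised at B3LYP-D3(BJ)/def2-SVP, the barrier in electronic energy above the reactant at its lowest located minimum in the gas phase comes to 14.9 kcal/mol at B3LYP-D3(BJ)/def2-SVP, 14.6 kcal/mol at B3LYP/6-31G(d), 21.2 kcal/mol at M06-2X/6-31G(d), 20.1 kcal/mol at M06-2X/def2-TZVP and 19.9 kcal/mol at ωB97M-V/def2-TZVP. The blind forecast of 26.0 kcal/mol for the barrier in electronic energy above the reactant at its lowest located minimum at ωB97M-V/def2-TZVP//B3LYP-D3(BJ)/def2-SVP in the gas phase lies 6.1 kcal/mol over the calculated value.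

Next come the two breaking bonds. The path runs from C1-C5 measuring 1.57 Å at the reactant end of the path to C1-C5 measuring 1.83 Å at the transition state. The forecast of 2.25 Å for C1-C5 is 0.42 Å longer than the calculated value. The carbon-oxygen bond runs from C9-O3 measuring 1.47 Å at the reactant end of the path to C9-O3 measuring 1.87 Å at the transition state. The forecast of 2.05 Å for C9-O3 is 0.18 Å longer than the calculated value.

How far has the step come at the saddle point? Charges are IAO charges and bond orders are Wiberg bond orders in the IAO basis, at B3LYP-D3(BJ)/def2-SVP. The two breaking bonds stand at a bond order of 0.57 for C1-C5 at the transition state and a bond order of 0.48 for C9-O3. In the ring, the former double bonds show a bond order of 1.72 for C6-C7 and a bond order of 1.67 for C8-C10. The departing fragment has a bond order of 1.40 for O3-C5. Along the path the bonds change in one stage. C1-C5 has made 34% of its change in bond order at the transition state, and C9-O3 has made 46% of its change in bond order. The forecast that C1-C5 would be the further stretched of the two does not hold: C9-O3 is ahead. The two breaking bonds have made 40% of their change in bond order on average. The blind forecast that the transition state would be central does not hold: this is an early transition state.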